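The difluoromethyl member: `FC(F)[C:1](C(F)F)=[O+:3][O-:7].[OH2:6]>>FC(F)[C:1](C(F)F)([O:3][OH:7])[OH:6]`

The 4-cyanophenyl member: `N#Cc1ccc([C:1](c2ccc(C#N)cc2)=[O+:3][O-:7])cc1.[OH2:6]>>N#Cc1ccc([C:1](c2ccc(C#N)cc2)([O:3][OH:7])[OH:6])cc1`

Taken from left to right as drawn, the one reaction is an addition of the O-H bond of a single water or alcohol molecule across a carbonyl oxide, computed in the gas phase and so is the other.

One change separates the two reactions: the difluoromethyl member has difluoromethyl groups where the 4-cyanophenyl member has 4-cyanophenyl groups. Each member carries two copies of its group, both on C1, on the left-hand side and on the right-hand side alike. The left-hand side of each reaction holds two separate molecules, a carbonyl oxide and a water molecule. In the carbonyl oxide, C1 is double-bonded to O3, O3 bears a formal positive charge, and O7, bonded to O3, bears a formal negative charge. The water molecule supplies O6 and H6. The right-hand side of each reaction is a single neutral molecule: C1 bears a hydroxy group through O6 and a hydroperoxy group through O3, with the former H6 now on O7.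

The bond changes are the same in both members. C1-O6 and O7-H6 are new bonds. O6-H6 is lost. C1-O3 drops to a single bond, and both formal charges are gone. C1 is an atom whose bonds change, and each group is attached directly to it on both sides. In the difluoromethyl member, the fluorines sit on the carbon bonded to C1. In the 4-cyanophenyl member, a ring carbon is bonded to C1, and the cyano group stands on the ring carbon opposite it, further off.

Gas phase and electronic energy are common to the four reaction energies; lower means further towards the negative; at 1.0 kcal/mol or less apart, two reaction energies are too close to call; at neither level is a structure relaxed again: reactants and products stand as optimised at B3LYP-D3(BJ)/def2-SVP; for both members the reaction energy is taken between the separate, relaxed molecules of the two sides, right-hand side less left-hand side.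

For the reaction energy at B3LYP-D3(BJ)/def2-SVP the calculation returns -59.0 kcal/mol for the difluoromethyl member and -42.7 kcal/mol for the 4-cyanophenyl member: the difluoromethyl member is lower in reaction energy by 16.3 kcal/mol.

At ωB97M-V/def2-TZVP, -57.9 kcal/mol is computed as the reaction energy of the difluoromethyl member, -45.7 kcal/mol as that of the 4-cyanophenyl member: a difference of 12.2 kcal/mol, and the difluoromethyl member lies lower.

The 4-cyanophenyl member's reaction energy less the difluoromethyl member's equals the energy of an exchange on paper, in which the 4-cyanophenyl member's reaction runs forwards and the difluoromethyl member's backwards.

As the level changes, the difluoromethyl member's reaction energy shifts by +1.1 kcal/mol, the 4-cyanophenyl member's by -3.0 kcal/mol; that takes the difference from +16.3 kcal/mol to +12.2 kcal/mol: a change of 4.1 kcal/mol.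

Within the class (132 counted pairs from 95 reactions), one reaction energy shifts by 1.4 kcal/mol and a pair's difference by 1.2 kcal/mol (median sizes); in eight pairs out of ten the difference changes by 1.9 kcal/mol at most; 87 pairs can be ranked at B3LYP-D3(BJ)/def2-SVP, and at ωB97M-V/def2-TZVP the ranking is unchanged in 73, reversed in 1 and lost, as too close, in 13; that count includes this pair.

If a further pair from the class is to be judged, carry the difference at B3LYP-D3(BJ)/def2-SVP over unchanged; eight times out of ten the difference at ωB97M-V/def2-TZVP lies within 1.9 kcal/mol of that; the lower member stays the lower in 73 of 87 pairs that can be ranked; single reaction energies are shifted more, but less than twice as much: 1.4 kcal/mol against 1.2 kcal/mol in the median; what is measured is the change of level, not the error of either level.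

In this pair the difference changes by 4.1 kcal/mol, outside the rule's 1.9 kcal/mol; and the difluoromethyl member keeps the lower reaction energy from B3LYP-D3(BJ)/def2-SVP to ωB97M-V/def2-TZVP.

How often such an estimate holds was counted on some computed cases of the class; for further cases it may hold less often.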